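Question: for the step `C[C:9](Br)=[CH2:1].Fc1cc(F)cc([C:2](=[O:4])[O:6][OH:8])c1>>C[C@:9]1(Br)[CH2:1][O:8]1.Fc1cc(F)cc([C:2]([OH:4])=[O:6])c1`, which bonds change, in what sequence, and how high is the barrier?

C9 carries a methyl group and a bromine, while C1 is the methylene end of the double bond. In the peracid, O8 is bonded to O6 and to H8, and O6 is bonded to C2. C2 also carries the double-bonded O4 and an aryl ring with two fluorines. Reading the drawing from left to right, C1-O8 and C9-O8 form, O8-O6 and O8-H8 break, and H8-O4 forms. C1-C9 drops to a single bond, O6-C2 rises to a double bond, and C2-O4 drops to a single bond. The step drawn here, read from left to right, is an epoxidation of an alkene by a peracid (the Prilezhaev reaction).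

The forecaster reasoned that the methyl group on C9 would speed the attack. The bromine should make the double bond poorer at donating, and that should push the barrier up. The two fluorines were expected to weaken O8-O6 and to partly compensate. The forecaster expected the hydrogen to leave O8 before it was bound to O4, so that the loosening of O8-H8 would precede the formation of H8-O4. The forecaster judged that a strongly exothermic step should not have a late transition state, and it concluded that the transition state would be central. The forecaster reasoned that oxygen transfer and proton relay would be staggered, so that the path would run in two stages.

Now the calculation. Energies are given in electronic energy at B3LYP-D3(BJ)/def2-SVP in the gas phase and a barrier is counted from the complex of the two partners, unless something else is named. By bond order is meant the Wiberg bond order in the IAO basis, by charge the IAO charge.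

What shape does the path take? The blind forecast that the path would run in two stages does not hold: the path runs in one stage.

Where does the transition state lie? The transition state lies at 35% of the stretch of the path in which the bonds change. O8 is the atom to watch there, with its bonds to C1, C9, O6 and H8: 35% of the way along the stretch of the path in which the bonds change, the electronic energy at B3LYP-D3(BJ)/def2-SVP in the gas phase lies 21.6 kcal/mol above the complex of the two partners; C1-O8 measures 1.93 Å (bond order 0.40), C9-O8 measures 2.26 Å (0.21), H8-O4 measures 1.64 Å (0.15), O8-H8 measures 1.01 Å (0.71), O8-O6 measures 1.85 Å (0.49).

How high is the barrier? The climb comes out as a barrier of 30.7 kcal/mol above the complex of the two partners, in electronic energy at ωB97M-V/def2-TZVP//B3LYP-D3(BJ)/def2-SVP in the gas phase. On the path itself the calculation has a barrier of 21.6 kcal/mol above the complex of the two partners, in electronic energy at B3LYP-D3(BJ)/def2-SVP in the gas phase. The blind forecast of 15.0 kcal/mol for the barrier in electronic energy above the complex of the two partners at B3LYP-D3(BJ)/def2-SVP in the gas phase proved 6.6 kcal/mol too low.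

As to the place of the transition state, the blind forecast that the transition state would be central does not hold: at the transition state the several forming and breaking bonds stand, on average, at 27% of their change in bond order; under 40% counts as early and over 60% as late, so it is early; the per cent of the stretch measures something else, the place on the way.

Do the bonds change together or one after the other? Along the path O8-H8 lags behind O8-O6. For the two bonds to H8, H8-O4 reaches half of its change at 80% of the stretch of the path in which the bonds change, and O8-H8 reaches half of its change at 80% of that stretch. On the proton's passage from O8 to O4, the blind forecast that O8-H8 would change before H8-O4 along the path does not hold: along the path H8-O4 and O8-H8 change together.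

Then H8 is the atom to look at: 99% of the way along the stretch of the path in which the bonds change, the electronic energy at B3LYP-D3(BJ)/def2-SVP in the gas phase lies 24.6 kcal/mol below the complex of the two partners; C1-O8 measures 1.40 Å (bond order 0.95), C9-O8 measures 1.73 Å (0.76), H8-O4 measures 1.00 Å (0.70), O8-H8 measures 1.62 Å (0.15), O8-O6 measures 2.37 Å (0.02).

From the point at 99% of that stretch the energy has 30.4 kcal/mol yet to fall to the minimum at the product end of the path. The calculation gives a reaction energy of -55.0 kcal/mol between the minima at the two ends of the path, in electronic energy at B3LYP-D3(BJ)/def2-SVP in the gas phase.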